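`CC(C)(C)Oc1cc[c:9](-[c:4]2[n:2][o:5][c:3](=O)[o:6]2)o1`

A: The furan ring carries two groups on the carbons next to its oxygen. One is a tert-butoxy group. The other is a five-membered dioxazolone ring, joined through C4 to the furan carbon C9. In that ring, C4 is bonded to N2 and O6, O5 links N2 to C3, and C3 bears a carbonyl oxygen and closes the ring through O6. The reaction as drawn is `CC(C)(C)Oc1cc[c:9](-[c:4]2[n:2][o:5][c:3](=O)[o:6]2)o1>>CC(C)(C)Oc1cc[c:9]([N:2]=[C:4]=[O:6])o1.O=[C:3]=[O:5]`.

A: The step drawn here, read from left to right, is a loss of carbon dioxide from a dioxazolone to an isocyanate (the Lossen type).

B: Which bonds have to change?

A: C9-N2 forms, and C9-C4, N2-O5 and C3-O6 break.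

B: What would one expect from the structures alone?

A: The forecaster reasoned that N2-O5 would be the weakest link. Cleaving it and loosening C3-O6 should open the ring, and only then should C9 lean from C4 toward N2. The forecaster argued that the electron-rich furan carbon C9 could bridge C4 and N2, and that the new C9-N2 contact should start to build before C9-C4 would lengthen. That bridging should assist the migration and temper the cost of the climb.

B: And the shape of the path?

A: The forecaster judged that the nitrogen-oxygen cleavage would govern the transition state and that the migration and the loss of carbon dioxide would come afterwards. The forecaster concluded that the transition state would be late, and that the path would run in two stages: ring opening, then rearrangement and separation.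

B: On what terms do we read the calculation?

A: What follows is electronic energy at B3LYP-D3(BJ)/def2-SVP in the gas phase wherever nothing else is named, with each barrier counted from the minimum at the reactant end of the path. Further, bond orders are Wiberg bond orders in the IAO basis.

B: Where do C9-N2, C9-C4, N2-O5 and C3-O6 stand at the opening point?

A: At 2% of the stretch of the path in which the bonds change the electronic energy at B3LYP-D3(BJ)/def2-SVP in the gas phase is 13.2 kcal/mol above the minimum at the reactant end of the path, with C9-N2 at 2.32 Å (bond order 0.03), C9-C4 at 1.47 Å (1.02), N2-O5 at 1.55 Å (0.90), C3-O6 at 1.46 Å (0.87).

B: How high is the climb?

A: The calculation gives a 36.9 kcal/mol barrier in electronic energy above the minimum at the reactant end of the path at B3LYP-D3(BJ)/def2-SVP in the gas phase. Beside it stands a 41.1 kcal/mol barrier in electronic energy above the minimum at the reactant end of the path at ωB97M-V/def2-TZVP//B3LYP-D3(BJ)/def2-SVP in the gas phase. For the height itself, the blind forecast of 31.0 kcal/mol for the barrier in electronic energy above the minimum at the reactant end of the path at B3LYP-D3(BJ)/def2-SVP in the gas phase lies 5.9 kcal/mol under the calculated value.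

B: Where does the transition state lie?

A: The transition state comes at 26% of the stretch of the path in which the bonds change. The blind forecast that the transition state would be late does not hold: judged by how far the bond changes have come, the transition state is central.

B: Do the bonds change together or one after the other?

A: The forecast that the path would run in two stages does not hold: along the path the bonds change in one stage. Concerning the two bonds at C9, the forecast that C9-N2 would change before C9-C4 along the path holds: along the path C9-C4 lags behind C9-N2. C9-N2 reaches half of its change at 42% of the stretch of the path in which the bonds change, and C9-C4 reaches half of its change at 68% of that stretch. N2-O5 reaches half of its change at 20% of that stretch, and C3-O6 reaches half of its change at 22% of that stretch.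

B: And where do the same four bonds stand at the closing point, with C9-C4 as the one to watch?

A: At 99% of the stretch of the path in which the bonds change the electronic energy at B3LYP-D3(BJ)/def2-SVP in the gas phase is 18.7 kcal/mol below the minimum at the reactant end of the path, with C9-N2 at 1.42 Å (bond order 0.96), C9-C4 at 2.03 Å (0.09), N2-O5 at 2.80 Å (0.00), C3-O6 at 2.61 Å (0.01). The point at 99% of that stretch is not the path's end: its energy stands 27.5 kcal/mol above the minimum at the product end of the path. The calculation finds a reaction energy in electronic energy between the minima at the two ends of the path at B3LYP-D3(BJ)/def2-SVP in the gas phase that comes to -46.2 kcal/mol.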